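A: Begin at the reactant end, with every bond as drawn on the left: `C#CC(=O)[C@@H:8]1[NH:6][CH2:7]1>>C#CC([O-])=[C+:8][NH:6][CH3:7]`.

B: Read the left side for me.

A: It is `C#CC(=O)[C@H:8]1[CH2:7][NH:6]1`. The molecule has a three-membered ring of one nitrogen and two carbons. C8 is bonded to H8, N6, C7 and the carbonyl carbon of a side chain that ends in a carbon-carbon triple bond. C7 is the methylene end of the ring, bonded to N6 and C8. N6 bears one hydrogen.

B: And the right side?

A: That is `C#CC([O-])=[C+:8][NH:6][CH3:7]`. The ring is gone. C7 is a methyl carbon on N6, with H8 as one of its three hydrogens. C8 is bonded to N6 and, by a drawn double bond, to the carbon that carried the carbonyl oxygen. That oxygen bears a negative formal charge and C8 a positive one. The triple bond stands as it did on the left.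

B: Which bonds change in the drawing, then?

A: C7-H8 forms, C8-H8 breaks and C8-C7 breaks. H8 moves from C8 to C7 and the ring opens in the same step. N6 keeps both its carbons.

B: Then these are the open questions. Where on the path does the transition state lie? How high is it? How do C8-H8 and C7-H8 stand against each other there? Do the bonds change in one stage or in more than one?

A: Let us walk the path from the reactant end. Barriers are counted from the minimum at the reactant end of the path; unless something else is named they are given in electronic energy, in the gas phase, at B3LYP-D3(BJ)/def2-SVP. By bond order is meant the Wiberg bond order in the IAO basis, by charge the IAO charge. The atoms to look at are H8, C7 and C8. In the calculation, at 27% of the stretch of the path in which the bonds change the electronic energy at B3LYP-D3(BJ)/def2-SVP in the gas phase is 69.7 kcal/mol above the minimum at the reactant end of the path, with C7-H8 at 1.41 Å (bond order 0.27), C8-H8 at 1.22 Å (0.64), C8-C7 at 1.78 Å (0.63).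

B: Where is the saddle point, then?

A: The transition state lies at 47% of the stretch of the path in which the bonds change, and judged by how far the bond changes have come, the transition state is late.

B: And its height?

A: The computed path has a barrier in electronic energy above the minimum at the reactant end of the path at B3LYP-D3(BJ)/def2-SVP in the gas phase that comes to 77.9 kcal/mol. Beside it stands a barrier in electronic energy above the minimum at the reactant end of the path at ωB97M-V/def2-TZVP//B3LYP-D3(BJ)/def2-SVP in the gas phase that comes to 76.8 kcal/mol.

B: What about C8-H8 against C7-H8 at that point?

A: C8-H8 and C7-H8 are about equally far along at the transition state.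

B: One stage or more?

A: Along the path the bonds change in one stage. Bond by bond, C7-H8 is half changed at 36% of the stretch of the path in which the bonds change, C8-H8 is half changed at 34% of that stretch, and C8-C7 is half changed at 38% of that stretch.

B: What is there to look at beyond the saddle point?

A: The same three bonds, with the energy beside them. Next, at 97% of the stretch of the path in which the bonds change the electronic energy at B3LYP-D3(BJ)/def2-SVP in the gas phase is 70.4 kcal/mol above the minimum at the reactant end of the path, with C7-H8 at 1.11 Å (bond order 0.92), C8-H8 at 2.07 Å (0.03), C8-C7 at 2.13 Å (0.13). The point at 97% of that stretch is not the path's end: its energy stands 51.0 kcal/mol above the minimum at the product end of the path. The step comes with a reaction energy of 19.4 kcal/mol in electronic energy between the minima at the two ends of the path at B3LYP-D3(BJ)/def2-SVP in the gas phase.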